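`[H]/[C-:1]=[N+:7](\N)C(=C)C.C=[CH2:5]`

Notes to self on the three-membered ring of reacting atoms: C1, C5 and H5. Every bond that forms or breaks as drawn sits between these three. C1 is the carbon of `[H]/[C-:1]=[N+:7](\N)C(=C)C` that carries the formal negative charge; it is double-bonded to N7, which carries the formal positive charge, an amino group and an isopropenyl group. C5 and H5 belong to the second molecule, `C=[CH2:5]`, where H5 is one of the hydrogens on C5.

The product is `C=C(C)[N:7](N)[CH2:1][CH:5]=C`. Reading it against the starting pair gives the bookkeeping. C1-H5 forms. C1-C5 forms. C5-H5 breaks. So C1 places itself between a carbon and its hydrogen, and C5 keeps its own double bond to the neighbouring methylene end. In the product C1 is a saturated carbon holding two hydrogens, the vinyl group and N7, and neither C1 nor N7 carries a formal charge any more. The whole change as one line: `[H]/[C-:1]=[N+:7](\N)C(=C)C.C=[CH2:5]>>C=C(C)[N:7](N)[CH2:1][CH:5]=C`.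

Questions I want answered when I come back to this. Where do the three atoms stand at the reactant end of the path? Does the path run through in one go, or does it pause somewhere? Where on the path does the transition state lie? At that point, how does the breaking bond compare with the new carbon-carbon bond? How high is the barrier?

Two conventions, so the numbers below can be read. For everything on how much bond there is, by bond order is meant the Wiberg bond order in the IAO basis. For the energies, energies are given in electronic energy at B3LYP-D3(BJ)/def2-SVP in the gas phase, unless something else is named, and a barrier is counted from the complex of the two partners.

Start at the reactant end and look at the triangle: how close is H5 to C1, how close is C5 to C1, and what does H5 still have with C5? The calculation gives that at 2% of the stretch of the path in which the bonds change the electronic energy at B3LYP-D3(BJ)/def2-SVP in the gas phase is 4.7 kcal/mol above the complex of the two partners, with C1-H5 at 2.02 Å (bond order 0.05), C1-C5 at 2.74 Å (0.06), C5-H5 at 1.09 Å (0.90).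

Next, the overall shape. According to the calculation, the path runs in one stage. That leaves one saddle point to locate, and the calculation finds that the transition state lies at 60% of the stretch of the path in which the bonds change. As a verdict on its character, judged by how far the bond changes have come, the transition state is central.

Now the comparison inside the ring at the saddle point. The calculation settles one pair: at the transition state, C5-H5 is further along than C1-C5. For the individual bonds along the path, the calculation gives that C5-H5 is half changed at 55% of the stretch of the path in which the bonds change, and that C1-C5 is half changed at 60% of that stretch. For the new bond to hydrogen, C1-H5 is half changed at 55% of that stretch.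

Then move on beyond the saddle point and look at the same three distances again, in particular at where H5 now belongs and at how much distance is left between the two carbons. The calculation gives that at 75% of the stretch of the path in which the bonds change the electronic energy at B3LYP-D3(BJ)/def2-SVP in the gas phase is 10.2 kcal/mol above the complex of the two partners, with C1-H5 at 1.10 Å (bond order 0.88), C1-C5 at 2.16 Å (0.70), C5-H5 at 1.82 Å (0.06).

What remains is the height of the saddle point itself. The path's own top comes out in the calculation as a 22.2 kcal/mol barrier in electronic energy above the complex of the two partners at B3LYP-D3(BJ)/def2-SVP in the gas phase. On the same geometries, the calculation with the second functional gives a 29.1 kcal/mol barrier in electronic energy above the complex of the two partners at ωB97M-V/def2-TZVP//B3LYP-D3(BJ)/def2-SVP in the gas phase.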